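Here is your step, read from left to right: `Fc1ccccc1[C:5]1=[CH:4][C@@H:7]2O[C@H:3]1[CH:2]=[CH:8]2>>Fc1ccccc1-[c:5]1[cH:4][cH:7]o[cH:3]1.[CH:8]#[CH:2]`. The step drawn here, read from left to right, is a retro-Diels-Alder loss of an alkyne from a 7-oxanorbornadiene to a furan. Which bonds must be broken, and which made? You break two, C7-C8 and C3-C2, and you join no pair of atoms that stood apart on the left. What do you have on the left? One bicyclic molecule, `Fc1ccccc1[C:5]1=[CH:4][C@H:7]2[CH:8]=[CH:2][C@@H:3]1O2`: a six-membered carbon ring with an oxygen atom bridging C7 and C3. Between those two bridgeheads run the C4-C5 double bond on one side and the C2-C8 double bond on the other. And on the right? Two molecules. One is the furan `Fc1ccccc1-[c:5]1[cH:4][cH:7]o[cH:3]1`, whose five-membered ring holds the oxygen, C3, C5, C4 and C7. The other is acetylene, `[CH:8]#[CH:2]`, made of C2 and C8. C2-C8 rises to a triple bond. In the furan, written with alternating bonds, C7-C4 rises to a double bond, C5-C3 rises to a double bond, and C4-C5 drops to a single bond. What sits on these atoms? C5 carries a fluorophenyl group, with the fluorine on the ring carbon next to the link. C2, C3, C4, C7 and C8 each carry one hydrogen. Electronic energies in the gas phase are used throughout; a reaction energy is the difference between the separate, relaxed molecules of the two sides; the geometries come from B3LYP-D3(BJ)/def2-SVP and stay the same at both levels. At B3LYP/def2-SVP this step's reaction energy is 9.4 kcal/mol; at B3LYP-D3(BJ)/def2-SVP it is 14.9 kcal/mol: the reaction energy shifts by +5.5 kcal/mol. Over 242 counted steps of this class, the shift has a median of +7.0 kcal/mol, eight of ten from +5.5 kcal/mol to +10.2 kcal/mol; this step, one of those counted, lies at the lower end of that span. For a further step of this class, add 7.0 kcal/mol to its reaction energy at B3LYP/def2-SVP to estimate the one at B3LYP-D3(BJ)/def2-SVP, allowing 3.2 kcal/mol, that span's farthest reach from its median; it is the shift's spread that the margin measures: how near either level comes to the true value is another matter. On this step: 9.4 kcal/mol plus 7.0 kcal/mol gives 16.4 kcal/mol; at B3LYP-D3(BJ)/def2-SVP the calculation gives 14.9 kcal/mol, a gap of 1.5 kcal/mol, inside the margin.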